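`CC(=O)c1ccc([C:10]#[N+:3][N-:8][CH:4]=[C:9](C)[CH3:6])cc1`

On the carbon end of this molecule, C10, sits a benzene ring with an acetyl group at the para position; on the nitrogen end, N8, sits the vinyl carbon C4, and next to it stands C9 with two methyl groups: `CC(=O)c1ccc([C:10]#[N+:3][N-:8][CH:4]=[C:9](C)[CH3:6])cc1>>CC(=O)c1ccc(/[CH:10]=[N:3]/[N:8]=[CH:4]\[C:9](C)=[CH2:6])cc1`.

The step drawn here, read from left to right, is a [1,6] shift of hydrogen from a methyl group, cis to the dipole on the far carbon of the vinyl group, to the nitrile carbon of an N-vinyl nitrile imine, giving an azine. This shift is one of two rival steps of this nitrile imine, and this calculation does not show it to beat the other, ring closure to a 4H-pyrazole.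

The reactant is built around a chain of three atoms, C10, N3 and N8, with a triple bond between C10 and N3, a positive formal charge on N3 and a negative formal charge on N8. C10 carries no hydrogen in the drawing; its two neighbours are a ring carbon and N3. C4 bears one hydrogen and is double-bonded to C9. Of the two methyl groups on C9, the one labelled C6 carries H6, the hydrogen that travels. The H6-C6 bond breaks and the H6-C10 bond forms. C6 and C9 are joined by a single bond in the reactant, and C6-C9 rises to a double bond. C9-C4 drops to a single bond, while C4-N8 rises to a double bond. N3-C10, drawn triple in the reactant, is drawn double in the product. In the product, `[CH2:6]=[C:9](C)/[CH:4]=[N:8]\[N:3]=[CH:10]\c1ccc(C(C)=O)cc1`, the formal charges are gone, C10 bears the former H6 and the benzene ring, and C6 is a methylene end with two hydrogens.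

The geometries come from B3LYP-D3(BJ)/def2-SVP; the barriers, electronic energies in the gas phase, count from the reactant at its lowest located minimum. -3.8 kcal/mol: by so much this step's barrier moves from M06-2X/def2-TZVP, 29.8 kcal/mol, to ωB97M-V/def2-TZVP, 26.0 kcal/mol. The class's own record, 99 steps computed alike: a median move of -1.9 kcal/mol, eight of ten from -3.8 kcal/mol to -1.4 kcal/mol: this step lies at the lower edge of that span. Take what M06-2X/def2-TZVP gives for the barrier of a next step computed alike, add the class's median, and the result estimates the ωB97M-V/def2-TZVP barrier within an allowance of 1.9 kcal/mol: the sum lay that near in eight of ten or more of the steps counted. Taken as it is, this step's barrier at M06-2X/def2-TZVP misses the one at ωB97M-V/def2-TZVP by 3.8 kcal/mol; once the median is added the distance is 1.9 kcal/mol (the sum: 27.9 kcal/mol): within the allowance. This step is itself among the 99 steps counted.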